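Start with the groups on the reacting atoms in this drawing: `C/[CH:2]=[C:8](/C)[O:5][B:7](C)C.C[CH:6]=[O:4]>>C[C@@H:2]([C:8](C)=[O:5])[C@H:6](C)[O:4][B:7](C)C`. The step drawn here, read from left to right, is an aldol addition of a boron enolate to an aldehyde over a ring of six in which boron passes from the enolate's oxygen to the aldehyde's. What do you find on the left? One molecule is the enolate `C/[CH:2]=[C:8](/C)[O:5][B:7](C)C`, and the other is the aldehyde `C[CH:6]=[O:4]`, which is acetaldehyde. In the enolate, a double bond joins C2 to C8. C2 bears a methyl group and one hydrogen, and C8 bears a methyl group of its own. O5 links C8 to B7, and B7 carries two methyl groups. In the aldehyde, C6 bears a methyl group and one hydrogen, and it is double-bonded to O4.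

And on the right? You find one molecule, `C[B:7](C)[O:4][C@@H:6](C)[C@@H:2](C)[C:8](C)=[O:5]`, a ketone with its oxygen O5 on C8 and a boron-bearing oxygen, O4, on C6. What is new on this side? C2-C6 forms, joining the two carbon chains, and B7-O4 forms. What is gone? O5-B7 breaks. Three more bonds change as drawn: C8-O5 rises to a double bond, C2-C8 drops to a single bond, and O4-C6 drops to a single bond. What do C2 and C6 become? Each is a stereocentre in the product, drawn with a defined configuration.

A reaction energy here is the product side's energy less the reactant side's, taken between the separate, relaxed molecules of the two sides; everything here is at B3LYP-D3(BJ)/def2-SVP in the gas phase, the geometries and harmonic frequencies too; the class is one in which two molecules become one; each species counts as an ideal gas at 1 atm, 298.15 K; what is called the entropy term is minus the temperature times the change of entropy: plus where entropy is lost, minus where it is gained. This step has an electronic reaction energy of -27.4 kcal/mol; in free energy it stands at -10.9 kcal/mol: a correction of +16.5 kcal/mol. By itself the entropy term is +13.2 kcal/mol: of two molecules' translation and rotation only one molecule's is left in the product; the remaining +3.3 kcal/mol of the correction comes from zero-point energy and thermal enthalpy. Taking every class together, over 30,148 computed steps in which two molecules become one, none larger than 28 non-hydrogen atoms, the middle one of the corrections is +18.1 kcal/mol; four in five stay between +16.0 kcal/mol and +19.8 kcal/mol; where no class is known, the rule by the count of molecules serves: add 18.1 kcal/mol to the electronic reaction energy and keep a margin of 2.1 kcal/mol. That margin comes from the classes counted, most of them cycloadditions, and does not hold for every class: many steps that join two molecules add only about 15 kcal/mol. Taken by itself, this class has 70 counted steps with a median correction of +16.3 kcal/mol, and +15.0 kcal/mol to +16.9 kcal/mol holds four in five; this step lies inside that range. With the class known, add 16.3 kcal/mol to a further step's electronic reaction energy to get the one in free energy, with a margin of 1.3 kcal/mol, that range's farthest reach from its median, which covers at least four in five of the counted steps; both margins are on the correction between the two kinds of energy, neither on the level's own error. For this step the estimate by the count of molecules is -9.3 kcal/mol, the computed value -10.9 kcal/mol: 1.6 kcal/mol away, inside the count's margin of 2.1 kcal/mol. By the class's rule the estimate is -27.4 kcal/mol plus 16.3 kcal/mol, or -11.1 kcal/mol: a gap of 0.2 kcal/mol to the computed -10.9 kcal/mol, inside that rule's margin of 1.3 kcal/mol; here the class's rule comes nearer.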